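How does this step run, bond by bond, and how high is its barrier?

Start with the drawing, `FC(F)(F)O[CH2:6][C:8][Cl:4]>>FC(F)(F)O/[CH:6]=[CH:8]\[Cl:4]`, and look at what sits on the two reacting carbons: C6 carries a trifluoromethoxy group through its oxygen, and C8 carries Cl4. As drawn, from left to right, this step is a 1,2-shift of hydrogen in a singlet carbene.

Let us go through the reactant slowly, from left to right. Three fluorines sit on one carbon, and that carbon is joined to an oxygen; these atoms make up the trifluoromethoxy group. The oxygen is bonded to C6, the carbon next to the carbene centre. C6 has four bonds: to the oxygen, to C8, to H6 and to a second hydrogen. C8 has two bonds as drawn, one to C6 and one to Cl4, and it bears no hydrogen. That is the carbene carbon. The molecule is neutral, with no formal charge on any atom, and it is an open chain with no ring.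

Now read the two sides of the arrow for what changes. No bond of the trifluoromethoxy group changes between them. One hydrogen changes its carbon, and that hydrogen is H6: on the left it is bonded to C6, on the right to C8. One bond breaks, H6-C6, and one new bond forms, H6-C8. C6-C8, a single bond as drawn in the reactant, rises to a double bond. What is new in the product is the H6-C8 bond and the C6-C8 double bond, with C6 now bearing the oxygen and one hydrogen, and C8 bearing Cl4 and the former H6.

Counted from the reactant at its lowest located minimum; in this class one molecule passes through the saddle point; all at B3LYP-D3(BJ)/def2-SVP in the gas phase, the geometries and harmonic frequencies too. Zero-point energy is what a molecule's vibrations keep at absolute zero; a barrier takes in its change from starting point to saddle point. 9.3 kcal/mol in electronic energy, 7.5 kcal/mol with zero-point energy: a correction of -1.8 kcal/mol. 117 reactions counted for the class: a median correction of -2.0 kcal/mol, four in five between -2.6 kcal/mol and -1.6 kcal/mol. What to try on a further reaction of the class: take off 2.0 kcal/mol, allow a margin of 0.6 kcal/mol; at least four cases in five stayed inside that. 9.3 kcal/mol less 2.0 kcal/mol leaves 7.3 kcal/mol; computed: 7.5 kcal/mol; the gap, 0.2 kcal/mol, lies inside the margin.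

How often such an estimate holds was counted on some computed cases of the class; for further cases it may hold less often.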